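Two bonds have to be made in `Fc1ccccc1[C:10]([CH:5]=[C:1]=[O:8])=[O:4].C[C:2](C(F)(F)F)=[O:3]>>C[C@@:2]1(C(F)(F)F)[O:4][C:10](c2ccccc2F)=[CH:5][C:1](=[O:8])[O:3]1`: O4-C2 and C1-O3. Nothing is broken outright, and the other changes are changes of bond order.

The step drawn here, read from left to right, is a [4+2] cycloaddition of an alpha-oxoketene with a carbonyl compound to a 1,3-dioxin-4-one.

The alpha-oxoketene is `[O:8]=[C:1]=[CH:5][C:10](=[O:4])c1ccccc1F`. Its C1 holds O8 by one double bond and C5 by another, which makes C1 the central carbon of the ketene unit. C5 bears one hydrogen and links C1 to C10. C10 is a ketone carbon: it holds O4 by a double bond and bears a phenyl ring with a fluorine ortho to the point of attachment. O4, C10, C5 and C1 make up the four-atom chain of the cycloaddition, with O4 and C1 at its ends.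

The other molecule is trifluoroacetone, `C[C:2](=[O:3])C(F)(F)F`. Its carbonyl carbon C2 bears a methyl group and a trifluoromethyl group, and its double bond to O3 is the two-atom part. O4 attaches to C2, and C1 attaches to O3.

Inside the chain, the double bonds shift. O4-C10 drops to a single bond. C10-C5 rises to a double bond. C5-C1 drops to a single bond. On the other molecule, C2-O3 drops to a single bond. O8 is drawn doubly bonded to C1 on both sides of the arrow, and it stands outside the new ring.

That ring, in `C[C@:2]1(C(F)(F)F)[O:3][C:1](=[O:8])[CH:5]=[C:10](c2ccccc2F)[O:4]1`, has six atoms. O3 and O4 both sit on C2, which now bears four different groups and is drawn with a defined configuration.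

On geometries from B3LYP-D3(BJ)/def2-SVP throughout: electronic energies in the gas phase, with barriers from the complex of the two partners. The two molecules first bind to a complex that lies 9.3 kcal/mol below them at B3LYP-D3(BJ)/def2-SVP; the saddle point lies above that complex and 3.4 kcal/mol below the separated molecules: hence the barriers here count from the complex. The depth of the complex is no sharp number here: in a double-zeta basis close partners borrow each other's basis functions, and that lowers both the complex and the transition state by a few kcal/mol against the separated molecules. 5.9 kcal/mol at B3LYP-D3(BJ)/def2-SVP, 9.8 kcal/mol at ωB97M-V/def2-TZVP: this step's barrier moves by +3.9 kcal/mol between the two. The 248 steps of its class computed alike show +3.2 kcal/mol in the median for that change, eight of ten between +2.1 kcal/mol and +3.8 kcal/mol: this step lies over the upper end of that span. A next step of this class computed alike: its barrier at B3LYP-D3(BJ)/def2-SVP plus the class's median, give or take 1.1 kcal/mol, is what to expect at ωB97M-V/def2-TZVP: it held in eight of ten or more of these steps. This step's own sum, 9.1 kcal/mol, misses its barrier at ωB97M-V/def2-TZVP by 0.7 kcal/mol: within the allowance; that allowance is the span's longer side: a step can lie beyond the nearer end of the span and within the allowance; without the median added the miss is 3.9 kcal/mol; this step is itself among the 248 steps counted.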